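Here is what the forecaster could see: two structures with the bonds that change marked, plus the level and the medium. What it could not see is any number of the calculation, so keep that in mind as you follow its thinking. Begin where it began. Partner A is `C=[CH:6][N:1]([NH-:8])[CH:5]=[NH2+]`, which bears N1, C5, C6 and N8, and partner B is `[CH2:7]=N`, which bears H7 and C7. Look at partner A. N1 carries three things: the vinyl group through C6, the anionic N8, and C5, which is double-bonded to a positively charged nitrogen. In partner B, H7 sits on C7, the carbon of the carbon-nitrogen double bond. What has to change? N8-H7 forms, C7-C6 forms, H7-C7 breaks, N1-C6 breaks, C5-N1 rises to a double bond, and the bond from C5 to the positively charged nitrogen drops to a single bond. You end with two neutral molecules, `[H]/N=C\C=C` and `N/C=N\N`.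

Now think along with the forecaster. The forecaster mistook C6 for the nucleophilic end, which in an N-vinyl group is the terminal carbon, and reasoned that C7 would be the electrophilic one. It expected H7 to be pushed toward the anionic N8 as C7 turned tetrahedral. The forecaster argued that the N1-C6 bond should lengthen and break in the same motion. How high should such a climb be? The forecaster reasoned that the collapse of a charge-separated species into neutral molecules should help, and that the cyclic arrangement should help as well. Yet the forecaster thought that the stiffness of the imine and the bridging of the hydrogen between two heavy atoms would add to the climb. The forecaster concluded with one figure for the barrier. The forming C7-C6 bond was expected to be still long at the transition state. The hydrogen transfer should be partway along at that point, since C7 was thought to become acidic only as it rehybridised. Balanced partial formation of both new bonds and partial cleavage of the old ones should give a central transition state.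

Now open the calculation, and take the energies to begin with. Unless something else is named, an energy here is an electronic energy at M06-2X/def2-TZVP on geometries from B3LYP-D3(BJ)/def2-SVP in the gas phase, and a barrier is counted from the separated molecules. For the overall balance of the step, the calculation has a reaction energy in electronic energy between the separate, relaxed molecules of the two sides at M06-2X/def2-TZVP//B3LYP-D3(BJ)/def2-SVP in the gas phase that comes to -33.3 kcal/mol. And how high is the climb on the way there? With the saddle point and the minima on both sides kept as optimised at B3LYP-D3(BJ)/def2-SVP, the barrier in electronic energy above the separated molecules in the gas phase comes to 38.9 kcal/mol at B3LYP-D3(BJ)/def2-SVP, 44.8 kcal/mol at ωB97M-V/def2-TZVP and 45.0 kcal/mol at M06-2X/def2-TZVP. The blind forecast of 28.0 kcal/mol for the barrier in electronic energy above the separated molecules at M06-2X/def2-TZVP//B3LYP-D3(BJ)/def2-SVP in the gas phase lies 17.0 kcal/mol under the calculated value.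

Next, the geometry of the saddle point. For the bond to the travelling hydrogen you find an N8-H7 distance of 1.13 Å at the transition state, set beside an N8-H7 distance of 1.02 Å at the product end of the path. The blind forecast of 1.40 Å for N8-H7 at the transition state is 0.27 Å longer than the calculated value. The new carbon-carbon contact comes with a C7-C6 distance of 2.32 Å, set beside a C7-C6 distance of 1.48 Å at the product end of the path. The blind forecast of 2.10 Å for C7-C6 at the transition state is 0.22 Å shorter than the calculated value. What about the bonds that break? One of them shows an H7-C7 distance of 1.11 Å at the reactant end of the path, and then an H7-C7 distance of 1.67 Å at the transition state. The other shows an N1-C6 distance of 1.43 Å at the reactant end of the path, and then an N1-C6 distance of 1.47 Å at the transition state.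

What does it take to bend the two molecules into this shape? The electronic distortion energy of partner A at B3LYP-D3(BJ)/def2-SVP in the gas phase, 22.0 kcal/mol, is smaller than that of partner B, 53.1 kcal/mol. Against that cost stands an electronic interaction energy of -36.2 kcal/mol between the two distorted partners at the transition state at B3LYP-D3(BJ)/def2-SVP in the gas phase.

Now for the electrons. Charges are IAO charges and bond orders are Wiberg bond orders in the IAO basis, at B3LYP-D3(BJ)/def2-SVP. Does charge pass between the partners? Partner A has given up 0.20 e of charge at the transition state, and partner B has taken up 0.20 e of charge at the transition state. The saddle point has an N8-H7 bond order of 0.64 at the transition state, a C7-C6 bond order of 0.26 and an H7-C7 bond order of 0.26. Beside them stand an N1-C6 bond order of 0.93 and a C5-N1 bond order of 1.52.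

How does the path run? The path runs in one stage. As for the sequence, along the path N8-H7 and H7-C7 change together, and along the path C7-C6 lags behind N8-H7. Along the path C7-C6 changes before N1-C6.

How far has each bond travelled by the saddle point? N8-H7 has made 73% of its change in bond order at the transition state, and H7-C7 has made 72% of its change in bond order. C7-C6 has made 24% of its change in bond order, and N1-C6 has made 7% of its change in bond order. The formation of the two new bonds is thus less balanced than the forecaster expected, with N8-H7 well ahead of C7-C6. The four forming and breaking bonds have made 44% of their change in bond order on average. The blind forecast that the transition state would be central holds: this is a central transition state.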